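`N#CC[C:3](CC#N)=[S+:9][O-:4].CC(=O)[C:7]#[CH:8]`

I read the drawing before anything else. C3 carries two cyanomethyl groups and a double bond to S9. S9 carries a formal plus charge and holds O4, which carries a formal minus charge. On the other partner, C7 bears an acetyl group and a triple bond to C8, and C8 bears a hydrogen. The whole step looks like this: `N#CC[C:3](CC#N)=[S+:9][O-:4].CC(=O)[C:7]#[CH:8]>>CC(=O)[C:7]1=[CH:8][C:3](CC#N)(CC#N)[S:9][O:4]1`.

The step drawn here, read from left to right, is a 1,3-dipolar cycloaddition of a sulfine (a thiocarbonyl oxide) to an alkyne.

I commit to the bookkeeping now. Two bonds form: C3-C8 and O4-C7. C3-S9 drops to a single bond. C8-C7 drops to a double bond. The product ring has five atoms: C7, C8, C3, S9 and O4.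

How high should the climb be? The forecaster reasoned that the ketone on the alkyne would be the main activator. It thought the cyanomethyl groups should matter little to the barrier because their nitriles stand one carbon away from C3. And the energy of the whole step? The forecaster reasoned that trading pi bonds for sigma bonds should release a lot of energy. It expected the weak sulfur-oxygen single bond and the quaternary carbon to take some of that back. The forecaster concluded that the step should be clearly exothermic without being extreme.

Now I need real energies. Unless something else is named, an energy here is an electronic energy at ωB97M-V/def2-TZVP on geometries from B3LYP-D3(BJ)/def2-SVP in the gas phase, and a barrier is counted from the separated molecules.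

The calculation gives an 18.4 kcal/mol barrier in electronic energy above the separated molecules at ωB97M-V/def2-TZVP//B3LYP-D3(BJ)/def2-SVP in the gas phase. On the height of the climb, the blind forecast of 16.0 kcal/mol for the barrier in electronic energy above the separated molecules at ωB97M-V/def2-TZVP//B3LYP-D3(BJ)/def2-SVP in the gas phase was 2.4 kcal/mol too low.

I keep the geometries and change the method. With the saddle point and the minima on both sides kept as optimised at B3LYP-D3(BJ)/def2-SVP, the barrier in electronic energy above the separated molecules in the gas phase comes to 7.8 kcal/mol at B3LYP-D3(BJ)/def2-SVP, 15.3 kcal/mol at B3LYP-D3(BJ)/def2-TZVP, 10.9 kcal/mol at M06-2X/6-31G(d), 14.2 kcal/mol at PBE0-D3(BJ)/def2-TZVP and 18.4 kcal/mol at ωB97M-V/def2-TZVP.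

I measure each shift from the level of the geometry itself. In electronic energy in the gas phase, the change from B3LYP-D3(BJ)/def2-SVP to B3LYP-D3(BJ)/def2-TZVP//B3LYP-D3(BJ)/def2-SVP raises the barrier, counted from the separated molecules, by 7.5 kcal/mol. I move to the next method. In electronic energy in the gas phase, the change from B3LYP-D3(BJ)/def2-SVP to PBE0-D3(BJ)/def2-TZVP//B3LYP-D3(BJ)/def2-SVP raises the barrier, counted from the separated molecules, by 6.4 kcal/mol. One more remains. In electronic energy in the gas phase, the change from B3LYP-D3(BJ)/def2-SVP to M06-2X/6-31G(d)//B3LYP-D3(BJ)/def2-SVP raises the barrier, counted from the separated molecules, by 3.1 kcal/mol.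

Last come the continuum models, two for each of two solvents. I begin with the polar pair. Going from the gas phase to a conductor-like polarizable continuum model of acetonitrile at B3LYP-D3(BJ)/def2-SVP, in electronic energy, raises the barrier, counted from the separated molecules, by 3.4 kcal/mol. The second model of that solvent is next. Going from the gas phase to the SMD (solvation model based on density) continuum model of acetonitrile at B3LYP-D3(BJ)/def2-SVP, in electronic energy, raises the barrier, counted from the separated molecules, by 3.0 kcal/mol. I turn to the other solvent. Going from the gas phase to a conductor-like polarizable continuum model of toluene at B3LYP-D3(BJ)/def2-SVP, in electronic energy, raises the barrier, counted from the separated molecules, by 1.9 kcal/mol. Its second model completes the set. Going from the gas phase to the SMD (solvation model based on density) continuum model of toluene at B3LYP-D3(BJ)/def2-SVP, in electronic energy, raises the barrier, counted from the separated molecules, by 2.1 kcal/mol.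

That leaves the destination of the step, the closed ring.

The path ends with a -49.9 kcal/mol reaction energy in electronic energy between the minima at the two ends of the path at ωB97M-V/def2-TZVP//B3LYP-D3(BJ)/def2-SVP in the gas phase.

Next comes a -59.0 kcal/mol reaction energy in electronic energy between the minima at the two ends of the path at B3LYP-D3(BJ)/def2-SVP in the gas phase.

The two sides have a -57.1 kcal/mol reaction energy in electronic energy between the separate, relaxed molecules of the two sides at ωB97M-V/def2-TZVP//B3LYP-D3(BJ)/def2-SVP in the gas phase.

The blind forecast of -33.0 kcal/mol for the reaction energy in electronic energy between the separate, relaxed molecules of the two sides at ωB97M-V/def2-TZVP//B3LYP-D3(BJ)/def2-SVP in the gas phase was 24.1 kcal/mol too high.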